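Start with what the drawing guarantees: `FC(F)(F)[C:5]([CH:4]=[CH2:9])=[CH2:7].FC[CH:1]=[O:8]>>FC[C@H:1]1[CH2:7][C:5](C(F)(F)F)=[CH:4][CH2:9][O:8]1`. The trifluoromethyl group sits on C5, next to the methylene end C7, while C4 carries the other methylene end, C9. The fluoromethyl group sits on the carbonyl carbon C1, and O8 is doubly bonded to C1. Which bonds must change? C7-C1 forms and C9-O8 forms, C1-O8 drops to a single bond, C5-C4 rises to a double bond, and C7-C5 and C4-C9 each drop to a single bond. The product ring holds six atoms. The step drawn here, read from left to right, is a hetero-Diels-Alder reaction of a diene with a heterodienophile.

What could one expect from the structures alone? The forecaster reasoned that the trifluoromethyl group would withdraw electron density and lower the nucleophilicity of the diene. It argued that the fluorine near C1 would make C1 a little more electrophilic and weaken O8 as the nucleophilic end. The forecaster judged both partners electron-poor, and it concluded that no strong donor-acceptor pairing would pull the barrier down. For the energy of reaction, it reasoned that two pi bonds would be traded for two sigma bonds, one of them a strong carbon-oxygen single bond. It thought a carbonyl pi bond stronger than a carbon-carbon pi bond, and it expected a release of energy smaller than in an all-carbon cycloaddition. The fluorine substituents and the lost conjugation of the diene should trim that release further.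

How high is the saddle point? Any answer needs a convention: unless the sentence names something else, read every energy as electronic energy at ωB97M-V/def2-TZVP on geometries from B3LYP-D3(BJ)/def2-SVP in the gas phase and every barrier as measured from the separated molecules. The path computed for this step runs through the exo saddle point, though the endo one is lower in energy. The calculation arrives at a barrier that comes to 23.8 kcal/mol above the separated molecules, in electronic energy at ωB97M-V/def2-TZVP//B3LYP-D3(BJ)/def2-SVP in the gas phase. The blind forecast of 28.0 kcal/mol for the barrier in electronic energy above the separated molecules at ωB97M-V/def2-TZVP//B3LYP-D3(BJ)/def2-SVP in the gas phase was 4.2 kcal/mol too high.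

Where else could the count begin? The reactant end of the path offers its own zero, with a barrier that comes to 26.7 kcal/mol above the complex of the two partners, in electronic energy at ωB97M-V/def2-TZVP//B3LYP-D3(BJ)/def2-SVP in the gas phase. How far apart do the two zeros lie on the geometries' own footing? Counted from the complex of the two partners the barrier in electronic energy at B3LYP-D3(BJ)/def2-SVP in the gas phase is 5.1 kcal/mol higher than counted from the separated molecules. Keep basis-set superposition in mind: with a double-zeta basis, partners that sit close use each other's basis functions, so the complex and the saddle point both come out a few kcal/mol too low relative to the separated molecules.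

What happens to the number when the structures stay fixed and the method changes? Level after level on the same structures (the saddle point and the minima on both sides, from B3LYP-D3(BJ)/def2-SVP), the barrier in electronic energy above the separated molecules in the gas phase reads 17.1 kcal/mol at B3LYP-D3(BJ)/def2-SVP, 21.4 kcal/mol at B3LYP-D3(BJ)/def2-TZVP, 18.7 kcal/mol at PBE0-D3(BJ)/def2-TZVP and 23.8 kcal/mol at ωB97M-V/def2-TZVP. What does each move away from the geometries' own method amount to? With B3LYP-D3(BJ)/def2-SVP as the reference, B3LYP-D3(BJ)/def2-TZVP//B3LYP-D3(BJ)/def2-SVP gives a barrier, counted from the separated molecules, that is 4.3 kcal/mol higher, in electronic energy in the gas phase. Likewise, with B3LYP-D3(BJ)/def2-SVP as the reference, PBE0-D3(BJ)/def2-TZVP//B3LYP-D3(BJ)/def2-SVP gives a barrier, counted from the separated molecules, that is 1.6 kcal/mol higher, in electronic energy in the gas phase.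

Last, what does a continuum medium do to the count? Going from the gas phase to a conductor-like polarizable continuum model of acetonitrile at B3LYP-D3(BJ)/def2-SVP, in electronic energy, raises the barrier, counted from the separated molecules, by 1.1 kcal/mol, and going from the gas phase to the SMD (solvation model based on density) continuum model of acetonitrile at B3LYP-D3(BJ)/def2-SVP, in electronic energy, moves the barrier, counted from the separated molecules, by 0.4 kcal/mol: the two values count as about the same. The second solvent comes next: going from the gas phase to a conductor-like polarizable continuum model of toluene at B3LYP-D3(BJ)/def2-SVP, in electronic energy, moves the barrier, counted from the separated molecules, by 0.6 kcal/mol: the two values count as about the same, and going from the gas phase to the SMD (solvation model based on density) continuum model of toluene at B3LYP-D3(BJ)/def2-SVP, in electronic energy, moves the barrier, counted from the separated molecules, by 0.3 kcal/mol: the two values count as about the same.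

Where does the step lead? The step ends with a reaction energy that comes to -33.0 kcal/mol between the separate, relaxed molecules of the two sides, in electronic energy at ωB97M-V/def2-TZVP//B3LYP-D3(BJ)/def2-SVP in the gas phase. The blind forecast of -19.0 kcal/mol for the reaction energy in electronic energy between the separate, relaxed molecules of the two sides at ωB97M-V/def2-TZVP//B3LYP-D3(BJ)/def2-SVP in the gas phase was 14.0 kcal/mol too high. The path shows a reaction energy that comes to -30.0 kcal/mol between the minima at the two ends of the path, in electronic energy at ωB97M-V/def2-TZVP//B3LYP-D3(BJ)/def2-SVP in the gas phase. The path also shows a reaction energy that comes to -28.4 kcal/mol between the minima at the two ends of the path, in electronic energy at B3LYP-D3(BJ)/def2-SVP in the gas phase.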